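On seeing `C#CC(=O)N=C=N` beside `[H]/N=C(\C#C)N=C=O`, the forecaster thought of an alkynyl group that wanders across a short nitrogen bridge. The drawn structures allow that much to be read off directly. In the labelled reaction `C#[C:3][C:9](=O)[N:2]=[C:4]=N>>[H]/N=[C:4](\[C:3]#C)[N:2]=[C:9]=O`, the alkynyl carbon C3 is attached to the carbonyl carbon C9, which is joined through N2 to the cumulated carbon C4. In the product C3 is attached to C4, and C9 has become the carbon of an isocyanate group. C9-C3 breaks and C4-C3 forms. The reacting atoms C3, C9, N2 and C4 close a ring of four atoms at the transition state.

What can a reader without a computer say about the height of the climb? The forecaster reasoned that a migration through so small a ring would cost more than a shift through a roomier ring. It thought that the migrating carbon would be a tight group to move, and it reasoned that its compact orbital could bind both termini at once. The forecaster judged C4 to be a strongly electrophilic acceptor. It expected the carbonyl oxygen and the outer nitrogen to take up the electron density set free in the bridge. These helps, in the forecaster's view, should keep the barrier within limits.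

And where on the path would the saddle point lie? The forecaster expected a product somewhat more stable than the reactant, and it concluded that the transition state would be central. It pictured the breaking bond as stretched and expected the forming bond to be the longer of the two partial bonds.

A sceptic takes these items one at a time and begins with geometry. What has to be known about the breaking bond is where it starts and where it stands at the top. The optimised reactant has a C9-C3 distance of 1.46 Å at the reactant end of the path, and the saddle point has a C9-C3 distance of 1.76 Å at the transition state. On this distance, the forecast of 1.90 Å for C9-C3 was 0.14 Å too long, which counts as a hit.

The next question is how close C3 has come to its new partner. The calculation finds a C4-C3 distance of 1.81 Å, against a C4-C3 distance of 1.45 Å at the product end of the path. The blind forecast of 2.05 Å for C4-C3 at the transition state was 0.24 Å too long.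

Lengths alone do not tell how far a bond has changed, so a second yardstick is needed. For it, bond orders are Wiberg bond orders in the IAO basis and charges are IAO charges, at B3LYP-D3(BJ)/def2-SVP. By that yardstick the saddle point carries a bond order of 0.51 for C4-C3 at the transition state and a bond order of 0.56 for C9-C3. The bridge takes part as well, with a bond order of 1.33 for C9-N2 and a bond order of 1.27 for N2-C4. Set against the two ends of the path, C4-C3 has covered 48% of the way to its product bond order, and C9-C3 has covered 46% of the way to its product bond order. As to the place of the saddle point on the path, the blind forecast that the transition state would be central holds: the transition state is central.

What does the migrating carbon carry while it hangs between its two partners? Its computed charge is -0.08 e on C3 at the reactant end of the path and -0.20 e on C3 at the transition state.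

The energy remains, and before any energy one must know how it is counted: what follows is electronic energy at ωB97M-V/def2-TZVP on geometries from B3LYP-D3(BJ)/def2-SVP in the gas phase wherever nothing else is named, with each barrier counted from the minimum at the reactant end of the path. Between the two minima lies a -11.0 kcal/mol reaction energy in electronic energy between the minima at the two ends of the path at ωB97M-V/def2-TZVP//B3LYP-D3(BJ)/def2-SVP in the gas phase. How high is the pass between them? The climb comes out as a barrier of 48.5 kcal/mol in electronic energy above the minimum at the reactant end of the path at ωB97M-V/def2-TZVP//B3LYP-D3(BJ)/def2-SVP in the gas phase. Here the blind forecast of 34.0 kcal/mol for the barrier in electronic energy above the minimum at the reactant end of the path at ωB97M-V/def2-TZVP//B3LYP-D3(BJ)/def2-SVP in the gas phase was 14.5 kcal/mol too low.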